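Look at the two molecules with me, and start where the forecaster started. The forecaster pictured the first molecule as a chain of four atoms ready to close a ring with two atoms of the second. Here is the whole change, with labels: `C[C:3](=[O:8])[CH:9]=[C:5]=[O:2].FC(F)(F)/[N:4]=[CH:1]/c1ccccc1>>C[C:3]1=[CH:9][C:5](=[O:2])[N:4](C(F)(F)F)[C@H:1](c2ccccc2)[O:8]1`. To have names for both, partner A is `C[C:3](=[O:8])[CH:9]=[C:5]=[O:2]`, which bears O2, C3, C5, O8 and C9, and partner B is `FC(F)(F)/[N:4]=[CH:1]/c1ccccc1`, which bears C1 and N4.

What can you read off the drawing alone? O8-C1 forms and C5-N4 forms, and the product holds a six-membered ring. C3-C9 rises to a double bond. O8-C3 drops to a single bond, and so does C9-C5, and so does C1-N4. The trifluoromethyl group stands on N4, the phenyl group on C1, and C1 becomes a stereocentre in the product.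

Now the reasoning from the structures. The forecaster thought that the central carbon of the ketene, C5, was the most electrophilic site of its molecule. It reasoned that the neighbouring carbonyl group, linked through C9, would make this carbon poorer in electrons still. The lone pair on N4 was therefore expected to reach for C5 as the most advanced contact at the saddle point. On the other side, the forecaster judged C1 to be a middling electrophile and O8 a weak nucleophile. The O8-C1 contact should then stay long while the C5-N4 contact should already be short.

What of the trifluoromethyl group? The forecaster argued that it would pull electron density away from N4 and weaken the nitrogen as a nucleophile. That should push the barrier up and should tighten the nitrogen side of the saddle point. The forecaster thought also that the same group would make C1 a better electrophile, which should help the oxygen side. Against this, the forecaster reasoned that acylketenes are very reactive and that a lone pair meeting a ketene carbon would be an easy bond to make. The barrier was thus expected to stay on the low side. The transition state was expected to be early, with the ring still open and the ketene bent only a little.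

So much for what the structures suggest to a reader. Turn now to the optimised saddle point, which has a single imaginary frequency of 134i cm-1. How long is the oxygen contact there? The calculation finds an O8-C1 distance of 2.30 Å at the transition state, against an O8-C1 distance of 1.43 Å at the product end of the path. On this distance, the blind forecast of 2.45 Å for O8-C1 at the transition state came out 0.15 Å too long, which counts as a hit. And the nitrogen contact? The same structure has a C5-N4 distance of 2.08 Å, and the ring ends with a C5-N4 distance of 1.42 Å at the product end of the path. The blind forecast of 1.92 Å for C5-N4 at the transition state came out 0.16 Å too short.

Lengths are one measure; bond orders are another. A word on the convention: bond orders are Wiberg bond orders in the IAO basis and charges are IAO charges, at B3LYP-D3(BJ)/def2-SVP. For the oxygen side, O8-C1 stands at 12% of its change in bond order at the transition state. For the nitrogen side, C5-N4 stands at 28% of its change in bond order. Over the pair, the two forming bonds have made 20% of their change in bond order on average. Where does that put the saddle point along the path? The blind forecast that the transition state would be early holds: the transition state is early.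

What does it cost to bring the two molecules into this shape? You need the convention for energies: barriers are counted from the separated molecules; unless something else is named they are given in electronic energy with zero-point energy, in the gas phase, at ωB97M-V/def2-TZVP//B3LYP-D3(BJ)/def2-SVP. Splitting the climb into parts, the 15.8 kcal/mol of electronic energy to distort partner A, the 2.2 kcal/mol of electronic energy to distort partner B and the electronic interaction energy of -18.9 kcal/mol between them add up to the barrier of -0.9 kcal/mol in electronic energy above the separated molecules at B3LYP-D3(BJ)/def2-SVP in the gas phase. At the end of the path stands the ring, with a reaction energy of -24.3 kcal/mol in electronic energy with zero-point energy between the separate, relaxed molecules of the two sides at ωB97M-V/def2-TZVP//B3LYP-D3(BJ)/def2-SVP in the gas phase. And how high is the saddle point itself? The computed value is a barrier of 7.8 kcal/mol in electronic energy with zero-point energy above the separated molecules at ωB97M-V/def2-TZVP//B3LYP-D3(BJ)/def2-SVP in the gas phase. As for that height, the blind forecast of 11.0 kcal/mol for the barrier in electronic energy with zero-point energy above the separated molecules at ωB97M-V/def2-TZVP//B3LYP-D3(BJ)/def2-SVP in the gas phase came out 3.2 kcal/mol too high.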